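Let us put the two partners on the board and read them as drawn. In `C[C-:9](C)[N+:1]#[CH:5]`, C9 carries two methyl groups and a formal negative charge, and it is bonded to N1, which carries a formal positive charge. N1 is triple-bonded to C5, and C5 bears one hydrogen, so we have a chain of three heavy atoms with a hydrogen at one end and two methyl groups at the other. In `C[C:3](C)=[N:7]C(F)(F)F`, C3 carries two methyl groups and is double-bonded to N7, and N7 carries the trifluoromethyl group. On the other side of the arrow stands `C[C:9]1(C)[N:1]=[CH:5][C:3](C)(C)[N:7]1C(F)(F)F`, where the hydrogen is still on C5, the two methyl groups are still on C3 and on C9, and the trifluoromethyl group is still on N7.

As drawn, from left to right, this step is a 1,3-dipolar cycloaddition of a nitrile ylide to an imine.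

The drawing tells us which bonds have to change. C5 is joined to C3 and C9 is joined to N7, so two bonds form, C5-C3 and C9-N7, and a ring closes. C3-N7 drops to a single bond, and N1-C5 drops to a double bond. The product holds a five-membered ring. Each new bond has a carbon with two methyl groups at one end: C3 in C5-C3, C9 in C9-N7.

We fix our terms now, ahead of any question to the calculation. Unless something else is named, an energy here is an electronic energy at B3LYP-D3(BJ)/def2-SVP in the gas phase and a barrier is counted from the complex of the two partners. Bond orders are Wiberg bond orders in the IAO basis.

Where does the transition state lie? The transition state is reached at 21% of the stretch of the path in which the bonds change. The atoms to watch there are C5 and C3, and then C9 and N7. 21% into the stretch of the path in which the bonds change, the electronic energy at B3LYP-D3(BJ)/def2-SVP in the gas phase stands at 3.1 kcal/mol above the complex of the two partners; C5-C3 is 2.17 Å long (bond order 0.33), C9-N7 is 2.83 Å long (0.08).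

How high is the climb? The calculation finds a barrier that comes to 3.1 kcal/mol above the complex of the two partners, in electronic energy at B3LYP-D3(BJ)/def2-SVP in the gas phase, and beside it stands a barrier that comes to 4.9 kcal/mol above the complex of the two partners, in electronic energy at ωB97M-V/def2-TZVP//B3LYP-D3(BJ)/def2-SVP in the gas phase.

Which of the two new bonds has come further at the transition state? At the transition state, C5-C3 is further along than C9-N7. And how far have the forming bonds come by then? The two forming bonds have made 20% of their change in bond order at the transition state, on average: by that measure (under 40% early, over 60% late) it is early; where it lies on the way, in per cent of the stretch, is another measure.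

Do C5-C3 and C9-N7 change together or one after the other? Along the path C9-N7 lags behind C5-C3. At what points of the stretch does each bond pass the middle of its change? C5-C3 reaches half of its change at 29% of the stretch of the path in which the bonds change, and C9-N7 reaches half of its change at 70% of that stretch. The path runs in one stage.

Our eyes go back to C9 and N7. 75% into the stretch of the path in which the bonds change, the electronic energy at B3LYP-D3(BJ)/def2-SVP in the gas phase stands at 19.7 kcal/mol below the complex of the two partners; C5-C3 is 1.54 Å long (bond order 0.93), C9-N7 is 2.14 Å long (0.52). At 75% of that stretch the path is not yet at its end: the energy there lies 33.3 kcal/mol above the minimum at the product end of the path. In the calculation the whole step has a reaction energy of -53.0 kcal/mol between the minima at the two ends of the path, in electronic energy at B3LYP-D3(BJ)/def2-SVP in the gas phase.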